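What does the transition state look like when this ring falls apart, and what does the step cost in energy?

The forecaster saw the structures and the bonds that change, and it saw no number of the calculation: no length, no bond order, no energy. The step as drawn is `Cc1ccc(-[c:1]2[n:8][n:2](C3CC3)[c:4](=O)[o:7]2)cc1>>Cc1ccc([C:1]#[N+:8][N-:2]C2CC2)cc1.O=[C:4]=[O:7]`. As drawn, from left to right, this step is a loss of carbon dioxide from a 1,3,4-oxadiazol-2(3H)-one to a nitrile imine.

The drawn reactant holds a five-membered ring. C1 carries the para-methylphenyl ring and is joined to N8 and O7. N2 carries the cyclopropyl group and is joined to N8 and C4. C4 carries the exocyclic oxygen and is joined to N2 and O7. Two bonds break, C1-O7 and N2-C4. One fragment is carbon dioxide, built from C4, O7 and the exocyclic oxygen. The other is the open chain from C1 through N8 to N2, and C1-N8 is drawn as a triple bond in it.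

The forecaster reasoned that C4 was already bound to two oxygens, so that N2-C4 would be weaker and readier to stretch than C1-O7. It expected C1-O7 to keep some conjugation and to stretch less. At the transition state N2-C4 should therefore be the longer of the two. The forecaster argued that the new pi bonds would only partly repay the two broken bonds. It thought that the high-energy dipole and carbon dioxide would lie uphill of the ring. It concluded that the transition state should be late, with both ring bonds stretched beyond their resting lengths. The forecaster assumed that the ring would need strong heating to lose carbon dioxide, and it judged the height of the barrier from that.

Now to the optimised structures and to C1-O7. This bond has a C1-O7 distance of 1.36 Å at the reactant end of the path and a C1-O7 distance of 2.49 Å at the transition state. The forecast of 1.95 Å for C1-O7 is 0.54 Å shorter than the calculated value. On the path, N2-C4 has an N2-C4 distance of 1.37 Å at the reactant end of the path and an N2-C4 distance of 1.67 Å at the transition state. The forecast of 2.10 Å for N2-C4 is 0.43 Å longer than the calculated value.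

Next is the progress of each bond: the bond orders are of Wiberg's kind, in the IAO basis and the charges are IAO charges, at B3LYP-D3(BJ)/def2-SVP. The saddle point has a C1-O7 bond order of 0.11 at the transition state and an N2-C4 bond order of 0.60. Among the bonds that stay, it has a C1-N8 bond order of 2.19, a C4-O7 bond order of 1.59 and an N8-N2 bond order of 1.26. The oxygen that leaves with C4 carries a charge of -0.31 e on O7 at the reactant end of the path and a charge of -0.53 e on O7 at the transition state. The motion across the saddle point comes with a single imaginary frequency of 206i cm-1, and of the stretching of the two breaking bonds in the imaginary mode, C1-O7 makes up 72%. As for the sequence, along the path the bonds change in one stage, and along the path C1-O7 changes before N2-C4. C1-O7 has made 90% of its change in bond order at the transition state, and N2-C4 has made 48% of its change in bond order. The two breaking bonds have made 69% of their change in bond order on average. The blind forecast that the transition state would be late holds: the saddle point is late.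

What remains is the cost of the step, and for the energies the level is ωB97M-V/def2-TZVP//B3LYP-D3(BJ)/def2-SVP in the gas phase, the energies are given in electronic energy and a barrier is counted from the minimum at the reactant end of the path, unless something else is named. For the whole step the calculation arrives at a reaction energy that comes to 47.5 kcal/mol between the minima at the two ends of the path, in electronic energy at ωB97M-V/def2-TZVP//B3LYP-D3(BJ)/def2-SVP in the gas phase. The climb to the saddle point comes out as a 60.4 kcal/mol barrier above the minimum at the reactant end of the path, in electronic energy at ωB97M-V/def2-TZVP//B3LYP-D3(BJ)/def2-SVP in the gas phase. The blind forecast of 38.0 kcal/mol for the barrier in electronic energy above the minimum at the reactant end of the path at ωB97M-V/def2-TZVP//B3LYP-D3(BJ)/def2-SVP in the gas phase lies 22.4 kcal/mol under the calculated value.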